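In `C[Se:8]c1cccc(C#N)c1.FC(F)(F)[C:4](=[O:7])[O:1][OH:9]>>C[Se@@:8](c1cccc(C#N)c1)=[O:9].FC(F)(F)[C:4]([OH:7])=[O:1]`, the selenium atom Se8 carries a methyl group and a benzene ring that bears a cyano group. On the other partner, the oxygen O9 carries the hydrogen H9 and is bonded to O1. O1 is bonded to the carbon C4, and C4 bears the trifluoromethyl group and the doubly bonded oxygen O7. As drawn, from left to right, this step is an oxidation of a selenide to the selenoxide by a peracid. As drawn, Se8-O9 forms and H9-O7 forms, while O9-H9 breaks and O9-O1 breaks. On the acid side, O1-C4 rises to a double bond and C4-O7 drops to a single bond.

How high is the barrier of this step? And what becomes of that figure when the kind of energy, the method or the medium changes? Unless something else is named, an energy here is an electronic energy at ωB97M-V/def2-TZVP on geometries from B3LYP-D3(BJ)/def2-SVP in the gas phase and a barrier is counted from the complex of the two partners. On this footing the step has a barrier of 13.4 kcal/mol above the complex of the two partners, in electronic energy at ωB97M-V/def2-TZVP//B3LYP-D3(BJ)/def2-SVP in the gas phase.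

Zero-point energy is the next term, and with it the step has a barrier of 12.2 kcal/mol above the complex of the two partners, in electronic energy with zero-point energy at ωB97M-V/def2-TZVP//B3LYP-D3(BJ)/def2-SVP in the gas phase. Enthalpy comes next, with a barrier of 12.0 kcal/mol above the complex of the two partners, in enthalpy at ωB97M-V/def2-TZVP//B3LYP-D3(BJ)/def2-SVP in the gas phase. The quantity next in line is the one that enters a rate expression: the difference between the saddle point and the state from which the barrier is counted, with all thermal terms included, at a stated temperature and standard state. The harmonic treatment of the vibrations yields a barrier of 12.2 kcal/mol above the complex of the two partners, in free energy (harmonic, 1 atm) at ωB97M-V/def2-TZVP//B3LYP-D3(BJ)/def2-SVP in the gas phase. Its counterpart at the other standard state is a barrier of 12.2 kcal/mol above the complex of the two partners, in free energy (harmonic, 1 M) at ωB97M-V/def2-TZVP//B3LYP-D3(BJ)/def2-SVP in the gas phase. A separate treatment of the low modes yields a barrier of 12.1 kcal/mol above the complex of the two partners, in free energy (low modes after Grimme, 1 atm) at ωB97M-V/def2-TZVP//B3LYP-D3(BJ)/def2-SVP in the gas phase. At the other standard state, that treatment yields a barrier of 12.1 kcal/mol above the complex of the two partners, in free energy (low modes after Grimme, 1 M) at ωB97M-V/def2-TZVP//B3LYP-D3(BJ)/def2-SVP in the gas phase.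

What happens when the geometries stay and only the method for the energy changes? On the geometries optimised at B3LYP-D3(BJ)/def2-SVP, the saddle point's and those of the minima on both sides, the barrier in electronic energy above the complex of the two partners in the gas phase comes to 7.9 kcal/mol at B3LYP-D3(BJ)/def2-SVP, 4.8 kcal/mol at B3LYP/6-31G(d), 15.2 kcal/mol at ωB97X-D/def2-SVP and 13.4 kcal/mol at ωB97M-V/def2-TZVP. Each value can be set against the method that made the geometries. From B3LYP-D3(BJ)/def2-SVP to B3LYP/6-31G(d)//B3LYP-D3(BJ)/def2-SVP the barrier, counted from the complex of the two partners, falls by 3.1 kcal/mol; both barriers are in electronic energy in the gas phase. Likewise, from B3LYP-D3(BJ)/def2-SVP to ωB97X-D/def2-SVP//B3LYP-D3(BJ)/def2-SVP the barrier, counted from the complex of the two partners, rises by 7.3 kcal/mol; both barriers are in electronic energy in the gas phase.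

A continuum medium is the last thing varied. For the first solvent, at B3LYP-D3(BJ)/def2-SVP, in electronic energy, a conductor-like polarizable continuum model of acetonitrile in place of the gas phase moves the barrier, counted from the complex of the two partners, by 0.8 kcal/mol: the two values count as about the same. In the second model of that solvent, at B3LYP-D3(BJ)/def2-SVP, in electronic energy, the SMD (solvation model based on density) continuum model of acetonitrile in place of the gas phase moves the barrier, counted from the complex of the two partners, by 0.6 kcal/mol: the two values count as about the same. For the other solvent, at B3LYP-D3(BJ)/def2-SVP, in electronic energy, a conductor-like polarizable continuum model of toluene in place of the gas phase moves the barrier, counted from the complex of the two partners, by 0.4 kcal/mol: the two values count as about the same. In its second model, at B3LYP-D3(BJ)/def2-SVP, in electronic energy, the SMD (solvation model based on density) continuum model of toluene in place of the gas phase moves the barrier, counted from the complex of the two partners, by 0.4 kcal/mol: the two values count as about the same.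

The path shows a reaction energy that comes to -40.4 kcal/mol between the minima at the two ends of the path, in electronic energy at B3LYP-D3(BJ)/def2-SVP in the gas phase. The step has a reaction energy that comes to -43.5 kcal/mol between the minima at the two ends of the path, in electronic energy at ωB97M-V/def2-TZVP//B3LYP-D3(BJ)/def2-SVP in the gas phase.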